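`Br[C:7]#[N+:2][O-:5].C/[CH:3]=[N:4]/c1ccc(Cl)cc1`

What happens to this ring closure when I swap the group on C7, and what else goes along with the barrier?

Start with the groups on the reacting atoms, and take the bromo member as drawn: `Br[C:7]#[N+:2][O-:5].C/[CH:3]=[N:4]/c1ccc(Cl)cc1>>C[C@H:3]1[O:5][N:2]=[C:7](Br)[N:4]1c1ccc(Cl)cc1`. One molecule is a short chain of three heavy atoms, C7, N2 and O5, with a bromine bonded directly to C7. The other molecule, `C/[CH:3]=[N:4]/c1ccc(Cl)cc1`, has a double bond between C3 and N4. C3 carries a methyl group and a hydrogen, and N4 carries a benzene ring with a chlorine on it.

Now read across the arrow. C7 bonds to N4 and O5 bonds to C3, and these are the two new bonds. C7-N2 drops to a double bond, and N4-C3 drops to a single bond. The product, `C[C@H]1ON=C(Br)N1c1ccc(Cl)cc1`, holds a ring of five atoms. At the transition state the reacting atoms also form a ring of five atoms, in every member of the series.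

What differs? Only the group on C7, and that group is bonded directly to a reacting atom. N2, O5, C3 and N4 look the same in all five members, and the molecule with the double bond between C3 and N4 never changes. Take care with two names here. The methyl group on C3 and the chlorine on the ring stand in every member, while the methyl member and the chloro member carry a second such group on C7.

The members fall into two groups as drawn. Two put a halogen on C7: the bromo member, `[O-][N+]#CBr`, and the chloro member, `[O-][N+]#CCl`. Three put a carbon there: the trifluoromethyl member, `[O-][N+]#CC(F)(F)F`, the methyl member, `CC#[N+][O-]`, and the vinyl member, `C=CC#[N+][O-]`. That carbon holds three fluorines in the first of these and three hydrogens in the second, and it is part of a double bond in the third.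

How high are the barriers? To compare them we need one convention: barriers are counted from the separated molecules; unless something else is named they are given in electronic energy, in the gas phase, at ωB97M-V/def2-TZVP//B3LYP-D3(BJ)/def2-SVP. In the calculation, the lowest barrier in electronic energy above the separated molecules at ωB97M-V/def2-TZVP//B3LYP-D3(BJ)/def2-SVP in the gas phase in the series is 5.7 kcal/mol, for the chloro member. Of the others, the barrier in electronic energy above the separated molecules at ωB97M-V/def2-TZVP//B3LYP-D3(BJ)/def2-SVP in the gas phase for the bromo member, 7.3 kcal/mol, and that for the vinyl member, 7.9 kcal/mol, are about the same. The trifluoromethyl group on C7 comes with a 7.2 kcal/mol barrier in electronic energy above the separated molecules at ωB97M-V/def2-TZVP//B3LYP-D3(BJ)/def2-SVP in the gas phase for the trifluoromethyl member. The methyl group on C7 comes with an 8.8 kcal/mol barrier in electronic energy above the separated molecules at ωB97M-V/def2-TZVP//B3LYP-D3(BJ)/def2-SVP in the gas phase for the methyl member. The five values span a range of 3.1 kcal/mol between the lowest and the highest value of the barrier in electronic energy above the separated molecules at ωB97M-V/def2-TZVP//B3LYP-D3(BJ)/def2-SVP in the gas phase in the series.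

Which other quantity moves with them? Take one at a time.

Now the reaction energies. In rising order of the reaction energy in electronic energy between the separate, relaxed molecules of the two sides at ωB97M-V/def2-TZVP//B3LYP-D3(BJ)/def2-SVP in the gas phase: the chloro member, -52.7 kcal/mol; the bromo member, -49.4 kcal/mol; the trifluoromethyl member, -46.8 kcal/mol; the vinyl member, -44.2 kcal/mol, and the methyl member, -43.7 kcal/mol, about the same. Does a lower reaction energy go with a lower barrier here?

Among the five members, in every pair that differs in both, the lower barrier in electronic energy above the separated molecules at ωB97M-V/def2-TZVP//B3LYP-D3(BJ)/def2-SVP in the gas phase goes with the lower reaction energy between the separate, relaxed molecules of the two sides.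

Next, the transition state itself. For what comes now, the charges are IAO charges and the bond orders are of Wiberg's kind, in the IAO basis, at B3LYP-D3(BJ)/def2-SVP. The transition state is early in all five members. How far apart are O5 and C3 at that point? In rising order of the length of O5-C3 at the transition state: the methyl member, 2.32 Å; the vinyl member, 2.40 Å; the bromo member, 2.46 Å; the chloro member, 2.50 Å; the trifluoromethyl member, 2.86 Å. Does a longer O5-C3 distance go with a lower barrier here?

Among the five members, in five of the six pairs that differ in both, the lower barrier in electronic energy above the separated molecules at ωB97M-V/def2-TZVP//B3LYP-D3(BJ)/def2-SVP in the gas phase goes with the longer O5-C3 distance at the transition state, in the other one with the shorter.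

Look now at the trifluoromethyl member on its own. Its optimised structure has C7-N4 measuring 1.94 Å at the transition state of the trifluoromethyl member. C7-N4 is further along than O5-C3 at the transition state of the trifluoromethyl member.

The remaining quantity is the charge on C7, the atom that carries the varied group. In rising order of the charge on C7 at the transition state: the bromo member, -0.08 e; the chloro member, -0.01 e, and the trifluoromethyl member, -0.01 e, about the same; the vinyl member, 0.09 e, and the methyl member, 0.11 e, about the same. Does a more negative charge on C7 go with a lower barrier here?

Among the five members, in four of the five pairs that differ in both, the lower barrier in electronic energy above the separated molecules at ωB97M-V/def2-TZVP//B3LYP-D3(BJ)/def2-SVP in the gas phase goes with the more negative charge on C7 at the transition state, in the other one with the more positive; in one further pair the barrier differs though that charge does not.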